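We begin at the reactant end of the path, where every bond stands as drawn on the left of the board, and we write the whole step out: `C1COC(C/[C:2](=[O+:5]/[O-:4])[CH2:8]C2OCCO2)O1>>C1COC(C/[C:2]([O:5][OH:4])=[CH:8]\C2OCCO2)O1`.

On the left we have a central carbon, C2, doubly bonded to O5, and O5 is bonded in turn to the end oxygen, O4. O5 carries the formal plus charge and O4 the formal minus charge. Each substituent on the central carbon is a methylene group carrying a five-membered ring with two oxygens in it. One of the two methylene carbons is C8, and one of its hydrogens is H8. The atoms taking part form a chain, C8, C2, O5, O4, with H8 on C8 at one end of it and O4 at the other.

On the right, the former H8 is bonded to O4, O5 is singly bonded to C2, and C2 is doubly bonded to C8. The formal charges are gone.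

The step drawn here, read from left to right, is a 1,4-shift of a hydrogen from the syn alkyl group of a carbonyl oxide to its end oxygen.

Reading across the board, H8-C8 breaks and H8-O4 forms. C8-C2 rises to a double bond. C2-O5 drops to a single bond. The two rings stay as they are in the drawing.

What is open for us is where the transition state lies, how far the bond changes have come there, and how high the barrier is.

We need two conventions on the board. For the numbers, what follows is electronic energy at B3LYP-D3(BJ)/def2-SVP in the gas phase wherever nothing else is named, with each barrier counted from the minimum at the reactant end of the path. For the bonds, bond orders are Wiberg bond orders in the IAO basis and charges are IAO charges.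

Our eyes go to H8 and its two neighbours in the step, C8 and O4.

5% into the stretch of the path in which the bonds change, the electronic energy at B3LYP-D3(BJ)/def2-SVP in the gas phase stands at 4.7 kcal/mol above the minimum at the reactant end of the path; H8-O4 is 1.87 Å long (bond order 0.07), H8-C8 is 1.12 Å long (0.84).

We stay with these same atoms and move along the path. Where does the transition state lie? The transition state lies at 34% of the stretch of the path in which the bonds change.

How far have the bond changes come at that point? Judged by how far the bond changes have come at the transition state, 43% on average (under 40% early, over 60% late), the transition state is central; the per cent of the stretch says where it lies on the way, which is another measure.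

And how high does the path go? The calculation gives a barrier in electronic energy above the minimum at the reactant end of the path at B3LYP-D3(BJ)/def2-SVP in the gas phase that comes to 14.4 kcal/mol. Beside it stands a barrier in electronic energy above the minimum at the reactant end of the path at ωB97M-V/def2-TZVP//B3LYP-D3(BJ)/def2-SVP in the gas phase that comes to 14.2 kcal/mol.

The path has a single stage.

We turn once more to H8, with C8 and O4 in view.

51% into the stretch of the path in which the bonds change, the electronic energy at B3LYP-D3(BJ)/def2-SVP in the gas phase stands at 6.3 kcal/mol above the minimum at the reactant end of the path; H8-O4 is 1.09 Å long (bond order 0.64), H8-C8 is 1.58 Å long (0.21).

At 51% of that stretch the path is not yet at its end: the energy there lies 21.7 kcal/mol above the minimum at the product end of the path.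

For the step as drawn, the calculation has a reaction energy in electronic energy between the minima at the two ends of the path at B3LYP-D3(BJ)/def2-SVP in the gas phase that comes to -15.4 kcal/mol.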